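Start with what sits around the reacting carbons. In the diene `[CH2:1]=[CH:9]/[CH:4]=[CH:7]/C1CC1`, one end, C7, bears a cyclopropyl group and one hydrogen. The other end, C1, is a plain methylene. The inner carbons C4 and C9 carry a hydrogen each. The partner, `[CH2:6]=[CH2:3]`, is ethylene itself, with nothing on C6 or C3 but hydrogen. Written with labels, the step is `C1CC1/[CH:7]=[CH:4]/[CH:9]=[CH2:1].[CH2:6]=[CH2:3]>>C1CC1[C@H:7]1[CH:4]=[CH:9][CH2:1][CH2:6][CH2:3]1`.

Two new bonds close the ring: C1-C6 forms at the bare end of the diene, and C7-C3 forms at the carbon that holds the cyclopropyl group. C1-C9, C4-C7 and C6-C3 each drop to a single bond, while C9-C4 rises to a double bond. At the saddle point the reacting atoms form a ring of six atoms. The three-membered ring stays as it is and ends up as a side group on the cyclohexene `C1=C[C@H](C2CC2)CCC1`.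

How high is the climb to that saddle point? And which number is meant when somebody quotes "the barrier" for it? A convention comes before any value: barriers are counted from the separated molecules; unless something else is named they are given in electronic energy, in the gas phase, at ωB97M-V/def2-TZVP//B3LYP-D3(BJ)/def2-SVP.

On that footing the calculation finds a barrier in electronic energy above the separated molecules at ωB97M-V/def2-TZVP//B3LYP-D3(BJ)/def2-SVP in the gas phase that comes to 22.4 kcal/mol. That is the bare electronic figure, and the other kinds of energy are taken one at a time from there. What does the zero-point energy do? With it included, the same saddle point has a barrier in electronic energy with zero-point energy above the separated molecules at ωB97M-V/def2-TZVP//B3LYP-D3(BJ)/def2-SVP in the gas phase that comes to 24.8 kcal/mol. The next kind is enthalpy, and here the result is a barrier in enthalpy above the separated molecules at ωB97M-V/def2-TZVP//B3LYP-D3(BJ)/def2-SVP in the gas phase that comes to 23.5 kcal/mol. Then comes the free energy, for which the computed value is a barrier in free energy (harmonic, 1 atm) above the separated molecules at ωB97M-V/def2-TZVP//B3LYP-D3(BJ)/def2-SVP in the gas phase that comes to 36.3 kcal/mol. As a shift, going from electronic energy to free energy (harmonic, 1 atm) at B3LYP-D3(BJ)/def2-SVP in the gas phase raises the barrier, counted from the separated molecules, by 13.8 kcal/mol. How much hangs on the way the low modes are handled? Treated the other way, they lead to a barrier in free energy (low modes after Grimme, 1 atm) above the separated molecules at ωB97M-V/def2-TZVP//B3LYP-D3(BJ)/def2-SVP in the gas phase that comes to 36.4 kcal/mol.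

Now the level of theory, with the geometries left untouched. Side by side, keeping the structures of the saddle point and of the minima on both sides as B3LYP-D3(BJ)/def2-SVP gave them, the barrier in electronic energy above the separated molecules in the gas phase is 16.7 kcal/mol at B3LYP-D3(BJ)/def2-SVP, 16.2 kcal/mol at B3LYP-D3(BJ)/6-31G(d), 19.9 kcal/mol at B3LYP-D3(BJ)/def2-TZVP, 20.1 kcal/mol at ωB97X-D/def2-SVP and 22.4 kcal/mol at ωB97M-V/def2-TZVP. Against the level of the geometries, in electronic energy in the gas phase, the change from B3LYP-D3(BJ)/def2-SVP to B3LYP-D3(BJ)/6-31G(d)//B3LYP-D3(BJ)/def2-SVP moves the barrier, counted from the separated molecules, by 0.5 kcal/mol, which counts as about the same. With the other basis set, in electronic energy in the gas phase, the change from B3LYP-D3(BJ)/def2-SVP to B3LYP-D3(BJ)/def2-TZVP//B3LYP-D3(BJ)/def2-SVP raises the barrier, counted from the separated molecules, by 3.2 kcal/mol. With the other functional, in electronic energy in the gas phase, the change from B3LYP-D3(BJ)/def2-SVP to ωB97X-D/def2-SVP//B3LYP-D3(BJ)/def2-SVP raises the barrier, counted from the separated molecules, by 3.4 kcal/mol.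

One choice is left, the standard state. For dissolved species the standard state of a free energy is a fixed reference concentration of one mole per litre for every species, in place of the reference pressure used for gases. Quoted that way, this cycloaddition has a barrier in free energy (harmonic, 1 M) above the separated molecules at ωB97M-V/def2-TZVP//B3LYP-D3(BJ)/def2-SVP in the gas phase that comes to 34.4 kcal/mol.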